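Notes to self, diazo case. The forecaster could see the drawn structures, the bonds that change, the level, the medium and what was asked, and it could see no number from the calculation. The step as drawn: `C[C:3](C)=[N+:1]=[N-:6].C[C:5]#[C:4]c1ccoc1>>C[C:3]1(C)[N:1]=[N:6][C:5](C)=[C:4]1c1ccoc1`. As drawn, from left to right, this step is a 1,3-dipolar cycloaddition of a diazo compound to an alkyne. Partner A is `C[C:3](C)=[N+:1]=[N-:6]`, which bears N1, C3 and N6, and partner B is `C[C:5]#[C:4]c1ccoc1`, which bears C4 and C5.

Reading the labels: C3 is the diazo carbon and carries two methyl groups, N1 is the central nitrogen with the formal positive charge, and N6 is the terminal nitrogen with the formal negative charge. C4 is the alkyne carbon that bears the furan ring, and C5 is the alkyne carbon that bears a methyl group. Two bonds form, C3-C4 and N6-C5, so a ring of five atoms closes through C3, N1, N6, C5 and C4. In the drawn product C3-N1 drops to a single bond, and C4-C5 goes from a triple to a double bond.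

The forecaster thought the two methyl groups on C3 would push up the occupied orbital of the dipole. It reasoned that the furyl ring on C4 would extend conjugation and lower the empty orbital of the alkyne. The forecaster argued that the diazo carbon carried the largest coefficient in the occupied orbital, so C3-C4 should run ahead of the nitrogen-carbon bond. The forecaster expected the quaternary centre building at C3 to keep that separation from getting very short. It concluded that the imbalance should be moderate, with C3-C4 the shorter contact and N6-C5 the longer one. The internal alkyne and the building centre at C3 should push the barrier up from that of a bare alkyne, while the electron-rich dipole and the conjugating furyl group should pull it down. The forecaster reasoned that both new bonds would still be long at the saddle point, and it concluded that the transition state should sit early.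

Now the calculation. The path has a single stage. For scale, that path ends with C3-C4 at 1.51 Å at the product end of the path and N6-C5 at 1.43 Å. The optimised saddle point has C3-C4 at 2.34 Å at the transition state. The forecast of 2.25 Å for C3-C4 was 0.09 Å too short, which counts as a hit. On the nitrogen side of the ring, the same structure has N6-C5 at 2.23 Å. The forecast of 2.45 Å for N6-C5 was 0.22 Å too long. The forecast that C3-C4 would be the shorter contact does not hold: it is the longer of the two.

Next, the bonding itself, where by bond order is meant the Wiberg bond order in the IAO basis, by charge the IAO charge, at B3LYP-D3(BJ)/def2-SVP. The bond order of C3-C4 at the transition state, 0.25, and that of N6-C5, 0.28, are about the same. Measured against the product, C3-C4 has covered 26% of the way to its product bond order at the transition state, and N6-C5 has covered 25% of the way to its product bond order. The pair carries a synchronicity of 0.98 at the transition state. Among the bonds the partners bring with them, the structure holds C3-N1 with a bond order of 1.29 at the transition state, C4-C5 with a bond order of 2.44 and N1-N6 with a bond order of 2.25. How far along is the step as a whole? The two forming bonds have made 25% of their change in bond order on average. The blind forecast that the transition state would be early holds: this is an early transition state.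

Last, the energy, and first the convention for these notes: energies are given in electronic energy at B3LYP-D3(BJ)/def2-TZVP//B3LYP-D3(BJ)/def2-SVP in the gas phase and a barrier is counted from the separated molecules, unless something else is named. Across the whole step, the calculation has a -51.6 kcal/mol reaction energy at B3LYP-D3(BJ)/def2-TZVP//B3LYP-D3(BJ)/def2-SVP in the gas phase, in electronic energy, between the separate, relaxed molecules of the two sides. For the climb, start with what each partner pays to reach its saddle-point shape. The electronic distortion energy of partner B at B3LYP-D3(BJ)/def2-SVP in the gas phase, 11.9 kcal/mol, is smaller than that of partner A, 16.5 kcal/mol. Against that bill stands an electronic interaction energy of -17.4 kcal/mol between the two distorted partners at the transition state at B3LYP-D3(BJ)/def2-SVP in the gas phase. The 16.5 kcal/mol of electronic energy to distort partner A, the 11.9 kcal/mol of electronic energy to distort partner B and the electronic interaction energy of -17.4 kcal/mol between them add up to the barrier of 11.0 kcal/mol in electronic energy above the separated molecules at B3LYP-D3(BJ)/def2-SVP in the gas phase. The barrier to carry away from this step is a 13.1 kcal/mol barrier at B3LYP-D3(BJ)/def2-TZVP//B3LYP-D3(BJ)/def2-SVP in the gas phase, in electronic energy, above the separated molecules. The blind forecast of 15.5 kcal/mol for the barrier in electronic energy above the separated molecules at B3LYP-D3(BJ)/def2-TZVP//B3LYP-D3(BJ)/def2-SVP in the gas phase was 2.4 kcal/mol too high. B3LYP-D3(BJ)/def2-TZVP puts this step's reaction energy too high: on the same geometries ωB97M-V/def2-TZVP gives -59.9 kcal/mol.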